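A: `[Au+:5]<-1(<-[C:4](#[C:2]1C)c1c([NH2:1])cc(C(=O)NNC(c2ccncc2)=O)c(O)c1)<-[C:3]1N(C)C(=C(C)N1C)C>>[Au:5]([C:4]1=[C:2](C)[NH2+:1]c2cc(C(=O)NNC(=O)c3ccncc3)c(cc12)O)<-[C:3]1N(C)C(C)=C(C)N1C`. Start at the pyridine ring. Its carbonyl group leads to a nitrogen-nitrogen link and a second carbonyl group, which sits on a benzene ring.

B: That benzene ring also carries a hydroxyl group and the amino nitrogen N1. The ring carbon beside the one holding N1 bears C4, which is triply bonded to C2, and C2 carries a methyl group.

A: And so to the metal: Au5 holds C4 and C2 side-on. At the start Au5 carries a tetramethyl imidazolylidene carbene.

B: OrbMol v2 (a neural network potential) gave both geometries and energies. The whole is a singly charged cation, treated without a counterion.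

A: The step is the closure of a five-membered ring by a neighbouring heteroatom on a gold-bound alkyne. As drawn, C2-N1 forms while Au5-C2 breaks. In the end drawing, N1 keeps both hydrogens and shares a ring with C2, C4 and the benzene ring.

B: How far apart are C2 and N1 along the way, and how does Au5 let go of C2?

A: At the saddle point C2-N1 is 2.33 Å, after the step 1.52 Å. At the transition state Au5-C2 stands at 2.69 Å; it is 2.24 Å before the step and 3.05 Å after the step.

B: What happens at C4?

A: Au5-C4 is 2.22 Å before the step, 2.09 Å in the transition state and 2.05 Å after the step. C4-C2 runs from 1.23 Å through 1.26 Å at the transition state to 1.33 Å. The angle Au5-C4-C2 is 75° before the step, 104° in the transition structure and 127° after the step.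

B: And the carbene?

A: Before the step Au5-C3 is 2.04 Å, at the saddle point 2.04 Å, after the step 2.05 Å. At the saddle point the angle C3-Au5-C4 is 176°, after the step 179°.

B: What does the step cost?

A: OrbMol v2 imitates ωB97M-V/def2-TZVPD, and a small network trained at that level on like steps corrected its electronic energies. Zero-point energy is left out of the electronic energies. Barriers count from the starting form, in gas-phase electronic energy, unless said otherwise. The step faces a 10.3 kcal/mol barrier in electronic energy. A single starting conformer stands behind the barrier.

B: And where does it end?

A: The second minimum sits 10.8 kcal/mol below the first in electronic energy. That minimum sits behind a return barrier of 21.1 kcal/mol in electronic energy.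

B: The forward step also has a barrier that comes to 11.2 kcal/mol in free energy (298 K, one atmosphere, low modes after Grimme). Thermal terms come from the uncorrected potential. In free energy at 298 K, end minus start is -6.4 kcal/mol.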